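What can be read off the drawings before any number is asked for? The diene `N#C[C:4]([CH:3]=[CH2:9])=[CH2:2]` carries a cyano group on C4, an inner carbon of the diene, with the methylene end C2 right beside it and the other methylene end C9 one carbon further, beyond C3. The partner `O=[N+]([O-])[CH:7]=[CH2:1]` carries a nitro group on C7, and C1 is its bare methylene end.

Which bonds must be made? In the para pairing the new bonds are C9-C7 and C2-C1, giving `N#C[C:4]1=[CH:3][CH2:9][C@@H:7]([N+](=O)[O-])[CH2:1][CH2:2]1` by the endo approach and `N#C[C:4]1=[CH:3][CH2:9][C@H:7]([N+](=O)[O-])[CH2:1][CH2:2]1` by the exo approach. These two drawings are mirror images, and the hand drawn is arbitrary: each approach gives both enantiomers equally. In the meta pairing the new bonds are C9-C1 and C2-C7, giving `N#CC1=CCC[C@H]([N+](=O)[O-])C1`. That makes four paths: endo para, endo meta, exo para and exo meta. In each the reacting atoms form a ring of six atoms at the transition state.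

What would one expect from the drawings alone? The forecaster reasoned that the nitro group would make C1 the more electrophilic end of its alkene. It thought that the cyano group on C4 would make C2 the better partner for C1, so that the para pairing should be the better matched one. The forecaster argued that the meta pairing would give up this match and should come somewhat dearer. It reasoned that the endo approach would gain a stabilising overlap of the nitro group with the diene, and that the exo approach would forgo it. The forecaster expected that the regiochemical preference would outweigh the endo preference, with exo meta at the top of the barriers.

A convention is needed before any energy: unless something else is named, an energy here is an electronic energy at ωB97M-V/def2-TZVP on geometries from B3LYP-D3(BJ)/def2-SVP in the gas phase, and a barrier is counted from the separated molecules. On the order of the four barriers, the blind forecast that the barriers would rise in the order the endo para path, the endo meta path, the exo para path and the exo meta path stays open: the calculation does not settle it: in rising order of the barrier in electronic energy above the separated molecules at ωB97M-V/def2-TZVP//B3LYP-D3(BJ)/def2-SVP in the gas phase: the exo para path, 15.9 kcal/mol, and the exo meta path, 16.0 kcal/mol, and the endo para path, 16.1 kcal/mol, and the endo meta path, 16.7 kcal/mol, about the same.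

How wide is the whole spread? The four paths show a range of 0.8 kcal/mol between the lowest and the highest value of the barrier in electronic energy above the separated molecules at ωB97M-V/def2-TZVP//B3LYP-D3(BJ)/def2-SVP in the gas phase in the series. For the two exo paths, the barrier in electronic energy above the separated molecules at ωB97M-V/def2-TZVP//B3LYP-D3(BJ)/def2-SVP in the gas phase of the exo para path and that of the exo meta path lie 0.1 kcal/mol apart, which counts as about the same.

What do the saddle points look like? Here the forming bonds have to be known, one path at a time. On the endo para path, C2-C1 at the transition state of the endo para path, 2.12 Å, is shorter than C9-C7, 2.48 Å. On the exo para path, C9-C7 at the transition state of the exo para path, 2.51 Å, is longer than C2-C1, 2.10 Å. The endo meta saddle point has 2.20 Å for C9-C1 and 2.36 Å for C2-C7 at the transition state of the endo meta path, and its exo counterpart has 2.18 Å for C9-C1 and 2.38 Å for C2-C7 at the transition state of the exo meta path.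

A length says how close two atoms are. How much bond is there? One definition is needed: by bond order is meant the Wiberg bond order in the IAO basis, at B3LYP-D3(BJ)/def2-SVP. In the endo para case C2-C1 has covered 40% of the way to its product bond order at the transition state of the endo para path, while C9-C7 has covered 22% of the way to its product bond order. In the exo para case, at the transition state of the exo para path, C2-C1 is further along than C9-C7. For the endo meta case the calculation finds that C9-C1 has covered 36% of the way to its product bond order at the transition state of the endo meta path and that C2-C7 has covered 27% of the way to its product bond order. As to where the saddle points lie along the way, the transition state is early in all four paths.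

Do the products tell the paths apart? The reaction energies come out in rising order of the reaction energy in electronic energy between the separate, relaxed molecules of the two sides at ωB97M-V/def2-TZVP//B3LYP-D3(BJ)/def2-SVP in the gas phase: the endo para path, -51.5 kcal/mol, and the exo para path, -51.5 kcal/mol, and the endo meta path, -51.4 kcal/mol, and the exo meta path, -51.4 kcal/mol, about the same.

What remains to be said about a winner? By the computed barriers, the exo para path and the exo meta path lie too close to name a winner.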